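`C[C@@:5]1(CC#N)[CH2:3][O:8][C:2]1=O>>C[C:5](CC#N)=[CH2:3].O=[C:2]=[O:8]`

`C[C@@:5]1(C2OCCO2)[CH2:3][O:8][C:2]1=O>>C[C:5](C1OCCO1)=[CH2:3].O=[C:2]=[O:8]`

Read from left to right, both reactions drawn here are of one class: each is a loss of carbon dioxide from a beta-lactone ([2+2] cycloreversion to an alkene).

Both reactions start from the same kind of molecule, a four-membered beta-lactone with a methyl group on its quaternary ring carbon. The ring runs from C5 through C3 and O8 to C2 and back to C5; C3 is a methylene carbon, and C2 is the carbonyl carbon, with its second oxygen outside the ring. In each reaction two ring bonds break, C5-C2 and C3-O8, and no bond forms between atoms that were previously unconnected. Each of the remaining ring bonds, C5-C3 and O8-C2, rises to a double bond. The one group changed between the members sits directly on C5, a ring atom that loses one bond and ends as an alkene carbon. In the cyanomethyl member, that group is a methylene unit carrying a cyano group, bound to C5 through the methylene carbon. In the 1,3-dioxolan-2-yl member, it is a saturated five-membered ring containing two oxygen atoms. The ring carbon between those oxygens is the one attached to C5. Each reaction gives carbon dioxide, built from C2, O8 and the carbonyl oxygen, and an alkene with C3 as its methylene end and C5 bearing the methyl group and the changed group: `C=C(C)CC#N` from the cyanomethyl member and `C=C(C)C1OCCO1` from the 1,3-dioxolan-2-yl member.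

No lower barrier is named where the two lie within 1.0 kcal/mol; no structure is optimised anew in the solvent model: the geometries are the gas-phase ones; both members' barriers are counted from the reactant at its lowest located minimum; electronic energy and the level B3LYP-D3(BJ)/def2-SVP apply to every barrier here.

In the gas phase, the cyanomethyl member has a barrier of 40.3 kcal/mol and the 1,3-dioxolan-2-yl member one of 41.8 kcal/mol; the gap is 1.5 kcal/mol, and the lower barrier is the cyanomethyl member's.

In a conductor-like polarizable continuum model of toluene the barrier is 39.6 kcal/mol for the cyanomethyl member and 40.7 kcal/mol for the 1,3-dioxolan-2-yl member: the two lie 1.1 kcal/mol apart, and the cyanomethyl member has the lower barrier.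

The barriers move by -0.7 kcal/mol for the cyanomethyl member and by -1.1 kcal/mol for the 1,3-dioxolan-2-yl member between the gas phase and the conductor-like model of toluene: the gap (the 1,3-dioxolan-2-yl member's barrier less the cyanomethyl member's) goes from +1.5 kcal/mol to +1.1 kcal/mol and so moves by 0.4 kcal/mol.

Over 196 counted pairs, made of 106 reactions of this class, a single barrier moves by a median of 2.2 kcal/mol, the gap of a pair by a median of 0.8 kcal/mol, signs left aside; eight of ten gaps stay within 1.6 kcal/mol; counted over the 151 pairs whose gap is called in the gas phase: the same order in the conductor-like model of toluene in 145, the other order in none, too close to call in 6; this pair is among those counted.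

When a further pair of the class is taken up, the gap in the conductor-like model of toluene is usually found within 1.6 kcal/mol of the gap in the gas phase; the barriers themselves move at least twice as far: 2.2 kcal/mol in the median against 0.8 kcal/mol; none of these numbers says how accurate the continuum model is.

This pair's own move of the gap, 0.4 kcal/mol, lies within the 1.6 kcal/mol that covers eight cases of ten; the pair's order holds: the cyanomethyl member has the lower barrier in the gas phase and in the conductor-like model of toluene.

How often such an estimate holds was counted on some computed cases of the class; for further cases it may hold less often.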